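`C[Si](C)(C)/[CH:6]=[CH:3]/[CH2:2][B:5](Cl)Cl>>C[Si](C)(C)[C@H:6]([CH:3]=[CH2:2])[B:5](Cl)Cl`

`Clc1cccc(/[CH:6]=[CH:3]/[CH2:2][B:5](Cl)Cl)c1>>Clc1cccc([C@H:6]([B:5](Cl)Cl)[CH:3]=[CH2:2])c1`

As drawn, from left to right, either reaction is a 1,3-borotropic shift of an allylboron compound.

What stays the same in both reactions is the allyl unit C2-C3-C6 and the boron atom B5, which carries two chlorine atoms. In each reactant, B5 is bonded to C2, a methylene carbon, and a carbon-carbon double bond joins C3 to C6. Each reaction forms B5-C6 and breaks B5-C2 in the same step. C2-C3 rises to a double bond, and C3-C6 drops to a single bond. One group is changed from one reaction to the other, and it stands on C6, the atom at which the new bond to boron forms. In the trimethylsilyl member, that group is trimethylsilyl, with its silicon atom bonded directly to C6. In the 3-chlorophenyl member, it is a benzene ring bonded to C6 through one ring carbon, with a chlorine atom at the meta position of that ring. In each product, C6 is a stereocentre drawn as one enantiomer. It bears a hydrogen atom, the dichloroboron unit, the changed group and a vinyl group made up of C3 and C2, with C2 as its terminal methylene.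

Every barrier below is computed at B3LYP-D3(BJ)/def2-SVP in the gas phase; a barrier means, for both members, the height above the reactant at its lowest located minimum; at 1.0 kcal/mol or less a gap counts as too close to call; both kinds of energy rest on the geometries computed at B3LYP-D3(BJ)/def2-SVP, and the harmonic frequencies are computed there too; the free energies are for 298.15 K, each molecule taken as an ideal gas at 1 atm.

In electronic energy one finds a barrier of 21.2 kcal/mol for the trimethylsilyl member and of 26.0 kcal/mol for the 3-chlorophenyl member, a gap of 4.8 kcal/mol with the trimethylsilyl member as the lower.

The trimethylsilyl member's barrier stands at 23.8 kcal/mol and the 3-chlorophenyl member's at 27.9 kcal/mol in free energy; the gap is 4.1 kcal/mol, and the lower barrier is the trimethylsilyl member's.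

The trimethylsilyl member's barrier moves by +2.6 kcal/mol from electronic energy to free energy, the 3-chlorophenyl member's by +1.9 kcal/mol; the 3-chlorophenyl member's barrier less the trimethylsilyl member's makes a gap of +4.8 kcal/mol before the change and of +4.1 kcal/mol after, a move of 0.7 kcal/mol.

Taking the counted pairs of the class together, 90 pairs of 91 reactions, the same change of the kind of energy moves a barrier by 2.5 kcal/mol in the median and a pair's gap by 0.6 kcal/mol, sizes without sign; eight of ten gaps move by 1.0 kcal/mol or less; where the gap is called in electronic energy, in 56 pairs, the order holds in free energy in 52, turns in none and is too close to call in 4; this pair is one of those counted.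

If a further pair of this class is in question, the gap in free energy is estimated as the gap in electronic energy, plus or minus 1.0 kcal/mol in eight cases of ten; a single barrier is another matter: its median move, 2.5 kcal/mol, is at least twice the gap's, 0.6 kcal/mol; what is counted is how the change of the kind of energy carries through a pair, not the error of the harmonic treatment.

Here the gap moves by 0.7 kcal/mol and so lies within the 1.0 kcal/mol that eight of ten keep; the trimethylsilyl member has the lower barrier in electronic energy and in free energy alike: the order holds.

How often such an estimate holds was counted on some computed cases of the class; for further cases it may hold less often.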